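`F[C:3](F)(F)[S@+:1]([CH2-:5])[CH2:2][CH3:6]`

The one position that varies in this case is the group on S1, and five groups are tried there: trifluoromethyl, 3-pyridyl, 3-chlorophenyl, 2-methoxyphenyl and 1,3-dioxolan-2-yl. The rest of the reactant is common to all five: an ethyl group and a methylene end on the sulfur, drawn with a minus sign on C5 and a plus sign on S1. For the trifluoromethyl member the reaction is drawn as `F[C:3](F)(F)[S@+:1]([CH2-:5])[CH2:2][CH3:6]>>F[C:3](F)(F)[S:1][CH3:5].[CH2:2]=[CH2:6]`. In every member H6-C5 forms, while H6-C6 and C2-S1 break. C6-C2 rises to a double bond. The two carbons of the ethyl group leave as `C=C`, and the methylene end stays on sulfur as a methyl group, as in `CSC(F)(F)F`. In the trifluoromethyl member, the transition state has a ring of five of the named atoms, with one changing bond outside it.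

What differs is the group on S1, and in all five a carbon of that group is the atom bonded to S1. Three members carry a six-membered ring there: `[CH2-:5][S@@+:1]([CH2:2][CH3:6])c1cccnc1`, `[CH2-:5][S@@+:1]([CH2:2][CH3:6])[c:3]1cccc(Cl)c1` and `[CH2-:5][S@@+:1]([CH2:2][CH3:6])c1ccccc1OC`. In the 3-pyridyl member the ring nitrogen has one ring atom between it and the carbon bonded to S1, and the chlorine of the 3-chlorophenyl member stands in that same relation. In the 2-methoxyphenyl member the methoxy group sits on the ring carbon next to the one bonded to S1. The other two members put a saturated carbon on S1: one bearing three fluorines in `[CH2-][S@+](CC)C(F)(F)F`, and one bearing two ring oxygens of a five-membered ring in `[CH2-][S@@+](CC)C1OCCO1`.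

Does a change at this one position move the barrier, and does anything at the transition state move with it? Unless something else is named, an energy here is an electronic energy at ωB97M-V/def2-TZVP on geometries from B3LYP-D3(BJ)/def2-SVP in the gas phase and a barrier is counted from the reactant at its lowest located minimum.

Side by side, the barrier in electronic energy above the reactant at its lowest located minimum at ωB97M-V/def2-TZVP//B3LYP-D3(BJ)/def2-SVP in the gas phase for the trifluoromethyl member, 21.9 kcal/mol, is higher than that for the 3-pyridyl member, 20.8 kcal/mol. The 3-chlorophenyl and 2-methoxyphenyl members form a second pair: the barrier in electronic energy above the reactant at its lowest located minimum at ωB97M-V/def2-TZVP//B3LYP-D3(BJ)/def2-SVP in the gas phase for the 3-chlorophenyl member, 20.7 kcal/mol, and that for the 2-methoxyphenyl member, 21.5 kcal/mol, are about the same. That leaves a barrier for the 1,3-dioxolan-2-yl member of 20.8 kcal/mol in electronic energy above the reactant at its lowest located minimum at ωB97M-V/def2-TZVP//B3LYP-D3(BJ)/def2-SVP in the gas phase. Across the five members there is a range of 1.2 kcal/mol between the lowest and the highest value of the barrier in electronic energy above the reactant at its lowest located minimum at ωB97M-V/def2-TZVP//B3LYP-D3(BJ)/def2-SVP in the gas phase in the series.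

Where on the path do these saddle points lie? Bond orders are Wiberg bond orders in the IAO basis, at B3LYP-D3(BJ)/def2-SVP. The transition state is early in all five members.

Which distance changes from member to member? Take first the bond that forms, between the moving hydrogen and the methylene end. In rising order of the length of H6-C5 at the transition state: the 1,3-dioxolan-2-yl member, 1.68 Å, and the 2-methoxyphenyl member, 1.68 Å, and the trifluoromethyl member, 1.69 Å, about the same; the 3-chlorophenyl member, 1.73 Å, and the 3-pyridyl member, 1.73 Å, about the same.

What of the carbon-sulfur bond that breaks? The optimised structures have a C2-S1 distance of 2.35 Å at the transition state of the trifluoromethyl member, a C2-S1 distance of 2.32 Å at the transition state of the 1,3-dioxolan-2-yl member and a C2-S1 distance of 2.30 Å at the transition state of the 3-chlorophenyl member. Alongside these stand a C2-S1 distance of 2.35 Å at the transition state of the 2-methoxyphenyl member and a C2-S1 distance of 2.30 Å at the transition state of the 3-pyridyl member.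

How evenly do the three bonds change within one member? The trifluoromethyl group offers one view: at the transition state of the trifluoromethyl member, H6-C6 and H6-C5 are about equally far along, and at the transition state of the trifluoromethyl member, C2-S1 is further along than H6-C5. For this member the calculation has a synchronicity of 0.77 at the transition state of the trifluoromethyl member, and the three forming and breaking bonds have made 37% of their change in bond order on average at the transition state of the trifluoromethyl member. The 1,3-dioxolan-2-yl member offers a second view, with a synchronicity of 0.82 at the transition state of the 1,3-dioxolan-2-yl member, and the three forming and breaking bonds have made 36% of their change in bond order on average at the transition state of the 1,3-dioxolan-2-yl member.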